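What can be trusted without any calculation is the drawing, so begin there. `COc1ccc([C:1]2=[CH:6][O:7][C@@H:4]2C)cc1>>COc1ccc(/[C:1]([CH:6]=[O:7])=[CH:4]/C)cc1` The reactant holds a four-membered ring. C1 joins C6 by a double bond, C6 joins O7, O7 joins C4, and C4 closes back onto C1. Which groups sit on these atoms? C1 carries an aryl ring with a methoxy group opposite the point of attachment. C6 carries one hydrogen. C4 carries one hydrogen and a methyl group, and it is the stereocentre of the reactant. O7 is the ring oxygen, between C6 and C4, and bears no substituent.

Now lay the other side of the arrow beside this. C6 has become an aldehyde carbon, doubly bonded to O7. C4, still with its hydrogen and its methyl group, is doubly bonded to C1, and C1 keeps the aryl ring. Four bonds are involved: O7-C4 breaks, O7-C6 rises to a double bond, C1-C4 rises to a double bond, and C6-C1 drops to a single bond.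

As drawn, from left to right, this step is a four-electron ring opening of a 2H-oxete.

A careful reader stops here and lists what the drawing leaves open. How much energy does the passage over the transition state take? Where does that transition state lie on the stretch in which the bonds change? Does the path stop at an intermediate on the way? What energy separates the two ends?

Each of these needs a number, and each number needs its terms. Here, unless something else is named, an energy here is an electronic energy at B3LYP-D3(BJ)/def2-SVP in the gas phase, and a barrier is counted from the minimum at the reactant end of the path. Equally, the charges are IAO charges and the bond orders are of Wiberg's kind, in the IAO basis.

The bond to watch is O7-C4, the ring bond with no counterpart on the other side of the arrow. Take a point on the climb and read that bond there. At 24% of the stretch of the path in which the bonds change the electronic energy at B3LYP-D3(BJ)/def2-SVP in the gas phase is 17.8 kcal/mol above the minimum at the reactant end of the path, with O7-C4 at 1.79 Å (bond order 0.76).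

The next thing to establish is the position of the summit. The transition state comes at 56% of the stretch of the path in which the bonds change. Judged by how far the bond changes have come, the transition state is central. A sceptic wants to see the breaking bond placed on the same scale. O7-C4 is half changed at 55% of the stretch of the path in which the bonds change.

How high is that summit, and what does a second level of theory make of it? The calculation gives the step a barrier of 28.3 kcal/mol in electronic energy above the minimum at the reactant end of the path at B3LYP-D3(BJ)/def2-SVP in the gas phase, and beside it stands a barrier of 31.8 kcal/mol in electronic energy above the minimum at the reactant end of the path at ωB97M-V/def2-TZVP//B3LYP-D3(BJ)/def2-SVP in the gas phase.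

Does anything interrupt the way across? The path runs in one stage.

Then O7-C4 is the bond to read once more, on the far side of the transition state. At 74% of the stretch of the path in which the bonds change the electronic energy at B3LYP-D3(BJ)/def2-SVP in the gas phase is 23.8 kcal/mol above the minimum at the reactant end of the path, with O7-C4 at 2.18 Å (bond order 0.25). The point at 74% of that stretch is not the path's end: its energy stands 45.5 kcal/mol above the minimum at the product end of the path. The step has a reaction energy of -21.7 kcal/mol in electronic energy between the minima at the two ends of the path at B3LYP-D3(BJ)/def2-SVP in the gas phase.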